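Note to self, groups at the reacting atoms come before anything else. On the left stands `C[S@:8](=O)[O:9][CH2:5][C:2]#[C:7]c1ccccc1`: a methyl group and a doubly bonded oxygen sit on S8, O9 bridges S8 to the methylene carbon C5, and a phenyl group sits on the alkyne end C7. On the right stands `C[S@:8](=O)(=[O:9])[C:7](c1ccccc1)=[C:2]=[CH2:5]`: S8 bears the methyl group, two doubly bonded oxygens, one of them O9, and C7, which also bears the phenyl group.

As drawn, from left to right, this step is a [2,3] rearrangement of a propargyl sulfinate to an allenyl sulfone.

New on the product side is C7-S8, joining sulfur to the phenyl-bearing carbon. Gone is C5-O9, the single bond that tied the methylene carbon to oxygen. On the left, S8, O9, C5, C2 and C7 make an open chain of five atoms; the new bond joins its two ends, and the broken bond lies inside it. C2-C5, single on the left, rises to a double bond. O9-S8, also single on the left, rises to a double bond. C7-C2 is triple on the left and double on the right. C2 is the middle carbon of the allene, and C5 is its methylene end. S8 has three neighbours on the left and four on the right.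

The comparison is of electronic energies in the gas phase; by reaction energy is meant the difference between the reactant and the product, each at its lowest located minimum; the geometries come from B3LYP-D3(BJ)/def2-SVP and stay the same at both levels. This step's reaction energy reads 1.7 kcal/mol at B3LYP-D3(BJ)/def2-SVP and -11.8 kcal/mol at B3LYP-D3(BJ)/def2-TZVP: the reaction energy shifts by -13.5 kcal/mol; so the reaction energy changes sign with the level. Within the class, over 78 counted steps, the median shift is -14.3 kcal/mol and eight of ten fall between -15.3 kcal/mol and -13.1 kcal/mol; this step is among those counted and lies inside that span. For a further step in this class, take 14.3 kcal/mol off the value at B3LYP-D3(BJ)/def2-SVP, and the result estimates its reaction energy at B3LYP-D3(BJ)/def2-TZVP, allowing 1.2 kcal/mol (how far the span above reaches from its median); such a margin covers the move from one level to the other and says nothing of the error left at the second. Worked on this step, 1.7 kcal/mol less 14.3 kcal/mol makes -12.6 kcal/mol; at B3LYP-D3(BJ)/def2-TZVP the calculation gives -11.8 kcal/mol, 0.8 kcal/mol away, inside the margin.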